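Bonds to make and break, by label, in `C/[N:3]=[N+:9](\C)[N-:2]c1ccccc1F.Cl[C:5]#[CH:6]>>C[N:3]1[N:9](C)[N:2](c2ccccc2F)[C:5](Cl)=[CH:6]1`: N3-C6 and N2-C5 are the two new bonds, N3-N9 drops to a single bond, C6-C5 drops to a double bond, and nothing breaks outright as drawn. The step drawn here, read from left to right, is a 1,3-dipolar cycloaddition of an azimine to an alkyne.

The three-nitrogen chain of the azimine runs N3, N9, N2. N3 is one end of the chain: it carries a methyl group, has a double bond to N9, and has no formal charge. N9 is the central nitrogen, with a second methyl group and the formal plus charge. N2 is the other end, with the formal minus charge and a phenyl ring; that ring has a fluorine on the carbon next to the one bonded to N2. N9-N2 is drawn as a single bond on both sides of the arrow. In the alkyne, C5 carries chlorine, C6 carries hydrogen, and the triple bond joins them. The pairing as drawn puts the methyl-bearing end N3 on the hydrogen-bearing carbon C6, and the aryl-bearing end N2 on the chlorine-bearing carbon C5. What is new in the product is a neutral five-membered ring of three nitrogens and two carbons, with its one double bond between C5 and C6. In that ring N3, N9 and N2 each keep their substituent and carry no formal charge, while chlorine stays on C5 and hydrogen on C6.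

On geometries from B3LYP-D3(BJ)/def2-SVP throughout: electronic energies in the gas phase, with barriers from the separated molecules. +5.9 kcal/mol: by so much this step's barrier moves from B3LYP-D3(BJ)/def2-SVP, 10.7 kcal/mol, to ωB97M-V/def2-TZVP, 16.6 kcal/mol. Among the 255 steps of its class computed alike the median move is +6.0 kcal/mol; between +3.8 kcal/mol and +7.3 kcal/mol lie eight of ten: this step lies inside that span. In eight of ten or more of these steps the class's median, added to the barrier at B3LYP-D3(BJ)/def2-SVP, gave the barrier at ωB97M-V/def2-TZVP to within 2.2 kcal/mol: on a next step of the class computed alike allow for that much. For this step the sum is 16.7 kcal/mol and the barrier at ωB97M-V/def2-TZVP 16.6 kcal/mol: 0.1 kcal/mol apart, within the allowance.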